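Notes to self on `[CH:7]#[N+:4][O-:9].C[C:6](C)=[CH2:3]>>C[C:6]1(C)[CH:7]=[N:4][O:9][CH2:3]1`. Start from the drawing. The three-atom partner `[CH:7]#[N+:4][O-:9]` is a chain C7, N4, O9: C7 carries one hydrogen, N4 has the formal plus, O9 the formal minus. The alkene `[CH2:3]=[C:6](C)C` has two methyl groups on C6 and nothing but hydrogens on C3. In the product `C[C:6]1(C)[CH:7]=[N:4][O:9][CH2:3]1` the C7-C6 bond forms and the O9-C3 bond forms. The C7-N4 triple bond drops to a double bond, and C6-C3 drops to a single bond. The reacting atoms C7, N4, O9, C3 and C6 form a ring of five atoms at the transition state, and C6 ends up bearing both methyl groups next to C7.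

Now the estimate made from the structures alone. The forecaster reasoned that the methyl groups push electron density toward the methylene end. It reasoned that joining the oxygen to that end and the dipole carbon to the dimethyl carbon should be the poorer of the two orientations. The barrier was therefore expected to lie somewhat above that of an unsubstituted alkene. For the reaction energy, the forecaster argued that two pi bonds are traded for two sigma bonds, so a strong release of energy was expected. The forecaster thought that the effects of the two methyl groups would roughly cancel.

Convention for everything below: unless something else is named, an energy here is an electronic energy at ωB97M-V/def2-TZVP on geometries from B3LYP-D3(BJ)/def2-SVP in the gas phase, and a barrier is counted from the separated molecules. For this saddle point I get from the calculation a barrier in electronic energy above the separated molecules at ωB97M-V/def2-TZVP//B3LYP-D3(BJ)/def2-SVP in the gas phase that comes to 18.6 kcal/mol. On the height of that climb, the blind forecast of 14.0 kcal/mol for the barrier in electronic energy above the separated molecules at ωB97M-V/def2-TZVP//B3LYP-D3(BJ)/def2-SVP in the gas phase was 4.6 kcal/mol too low. Across the whole step there is a reaction energy in electronic energy between the separate, relaxed molecules of the two sides at ωB97M-V/def2-TZVP//B3LYP-D3(BJ)/def2-SVP in the gas phase that comes to -46.2 kcal/mol. The blind forecast of -45.0 kcal/mol for the reaction energy in electronic energy between the separate, relaxed molecules of the two sides at ωB97M-V/def2-TZVP//B3LYP-D3(BJ)/def2-SVP in the gas phase was 1.2 kcal/mol too high, which counts as a hit.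

Same saddle point, other levels of theory: on the geometries optimised at B3LYP-D3(BJ)/def2-SVP, the saddle point's and those of the minima on both sides, the barrier in electronic energy above the separated molecules in the gas phase comes to 14.1 kcal/mol at B3LYP-D3(BJ)/def2-SVP, 17.6 kcal/mol at B3LYP/6-31G(d), 20.9 kcal/mol at M06-2X/def2-TZVP, 18.4 kcal/mol at ωB97X-D/6-311+G(d,p) and 18.6 kcal/mol at ωB97M-V/def2-TZVP. Taking the geometry's own level as the reference, going from B3LYP-D3(BJ)/def2-SVP to B3LYP/6-31G(d)//B3LYP-D3(BJ)/def2-SVP, in electronic energy in the gas phase, raises the barrier, counted from the separated molecules, by 3.5 kcal/mol. Next in my list, going from B3LYP-D3(BJ)/def2-SVP to ωB97X-D/6-311+G(d,p)//B3LYP-D3(BJ)/def2-SVP, in electronic energy in the gas phase, raises the barrier, counted from the separated molecules, by 4.2 kcal/mol. Finally, going from B3LYP-D3(BJ)/def2-SVP to M06-2X/def2-TZVP//B3LYP-D3(BJ)/def2-SVP, in electronic energy in the gas phase, raises the barrier, counted from the separated molecules, by 6.8 kcal/mol.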